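`CC(C)(C)C1([S@@H+:2][SiH2-:9])CC1>>CC(C)(C)C1([S:2][SiH3:9])CC1`

`CCCC1([S@H+:2][SiH2-:9])CC1>>CCCC1([S:2][SiH3:9])CC1`

The two reactions shown share their class: either one, taken from left to right as drawn, is a shift of a hydrogen from sulfur to silicon in the Lewis adduct of a silylene with a single thiol molecule, the second half of the insertion into the S-H bond, computed in the gas phase.

The tert-butyl member and the propyl member share one reacting core: in each, a carbon of a three-membered ring carries sulfur S2, and S2 is joined to silicon Si9 on both sides of the arrow. On the left-hand side of each reaction stands one molecule with two formal charges: a positive charge on S2, which bears H2, and a negative charge on Si9, which bears two hydrogens. On the right-hand side stands one neutral molecule in which S2 bears no hydrogen and Si9 bears three, the former H2 among them. In both reactions the Si9-H2 bond forms and the S2-H2 bond breaks. The changed group is the tert-butyl group in the tert-butyl member and the propyl group in the propyl member. On each side it sits on the ring carbon that bears S2: next to S2, and further off from Si9 and H2.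

For both members the reaction energy is taken between the reactant and the product, each at its lowest located minimum, right-hand side less left-hand side; lower means more negative or less positive, and a lower member is named only where the two differ by more than 1.0 kcal/mol; the same structures, optimised at B3LYP-D3(BJ)/def2-SVP, are used for both kinds of energy, and the harmonic frequencies come from that level; the reaction energies compared come from the single level B3LYP-D3(BJ)/def2-SVP, for the gas phase; in the zero-point-corrected energy each molecule's electronic energy is raised by the zero-point energy of its harmonic vibrations.

In electronic energy the reaction energy of the tert-butyl member is -42.0 kcal/mol and that of the propyl member -43.6 kcal/mol; the two differ by 1.6 kcal/mol, with the propyl member the lower.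

The reaction energies in the zero-point-corrected energy are -41.3 kcal/mol (the tert-butyl member) and -42.8 kcal/mol (the propyl member); the propyl member's reaction energy is the lower of the two, by 1.5 kcal/mol.

Subtracting the tert-butyl member's reaction energy from the propyl member's gives the energy of a formal exchange: the propyl member's reaction forwards, the tert-butyl member's backwards.

As the kind of energy changes, the tert-butyl member's reaction energy shifts by +0.7 kcal/mol, the propyl member's by +0.8 kcal/mol: the difference goes from -1.6 kcal/mol to -1.5 kcal/mol, a change of 0.1 kcal/mol.

From 117 reactions of this class 123 pairs were formed and counted: by size, reaction energies shift by 0.8 kcal/mol in the median and differences change by 0.1 kcal/mol; eight in ten differences change by no more than 0.2 kcal/mol; ranking is possible in electronic energy for 60 pairs: in the zero-point-corrected energy the ranking comes out the same in 54, opposite in none, too close to call in 6; this pair was itself counted for the class.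

Given a further pair from this class, the difference in electronic energy is kept as the estimate in the zero-point-corrected energy, with 0.2 kcal/mol either way covering eight cases out of ten; the ranking is kept in 54 of 60 ranked pairs; one reaction energy alone shifts by 0.8 kcal/mol in the median, at least double the 0.1 kcal/mol of a difference; what is measured is the change of the kind of energy, not the error of the harmonic treatment.

This pair's own difference changes by 0.1 kcal/mol between the two settings, within the rule's 0.2 kcal/mol; and the propyl member keeps the lower reaction energy from electronic energy to the zero-point-corrected energy.

How often such an estimate holds was counted on some computed cases of the class; for further cases it may hold less often.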